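Reactant end of the path, notes for later. Two separate partners as drawn: the alkyne `Fc1cccc(C[C:1]#[CH:6])c1` on one side, the borane `C[BH:4]C` on the other. The step as a whole reads `Fc1cccc(C[C:1]#[CH:6])c1.C[BH:4]C>>C[B:4](C)/[CH:6]=[CH:1]/Cc1cccc(F)c1`. The step drawn here, read from left to right, is a hydroboration of an alkyne by a free monomeric borane, boron and hydrogen adding to one side over four centres.

C6 is the terminal alkyne carbon and carries its own hydrogen. C1 is the inner alkyne carbon, joined to a methylene group, and that methylene leads to a six-membered ring with a fluorine on it. B4 carries two methyl groups and H4. In the product as drawn, C6 holds B4 and its own hydrogen, and C1 holds the methylene and the former H4. So two bonds form, C6-B4 and C1-H4, and one breaks, B4-H4. C6-C1 is drawn triple on the left and double on the right. The ring, the fluorine and the methyl groups stay as drawn on both sides.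

To follow C6-B4, C1-H4 and B4-H4 along the path I need a measure for each bond. Bond orders are Wiberg bond orders in the IAO basis. For the energies, unless something else is named, barriers are counted from the complex of the two partners and given in electronic energy, in the gas phase, at B3LYP-D3(BJ)/def2-SVP.

Now the path, read from the reactant end. Look at B4, its neighbour H4, then C6 and C1. 1% of the way along the stretch of the path in which the bonds change, the electronic energy at B3LYP-D3(BJ)/def2-SVP in the gas phase lies 2.3 kcal/mol above the complex of the two partners; C6-B4 measures 2.29 Å (bond order 0.19), C1-H4 measures 2.43 Å (0.00), B4-H4 measures 1.22 Å (0.95).

Where does the transition state lie? The transition state is reached at 34% of the stretch of the path in which the bonds change. How high does the energy stand there? The calculation gives a barrier that comes to 5.6 kcal/mol in electronic energy above the complex of the two partners at B3LYP-D3(BJ)/def2-SVP in the gas phase. Beside that goes a barrier that comes to 6.4 kcal/mol in electronic energy above the complex of the two partners at ωB97M-V/def2-TZVP//B3LYP-D3(BJ)/def2-SVP in the gas phase.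

How far have the three drawn bonds moved there, by bond order? The three forming and breaking bonds have made 27% of their change in bond order at the transition state, on average: by that measure (under 40% early, over 60% late) it is early; where it lies on the way, in per cent of the stretch, is another measure. Which of the two new bonds has come further at that point? At the transition state, C1-H4 is less advanced than C6-B4. And how does B4-H4 stand against C6-B4 there? At the transition state, B4-H4 is less advanced than C6-B4.

Do C6-B4 and C1-H4 change together or one after the other? Along the path C1-H4 lags behind C6-B4. Where on the stretch does each of the three reach its midpoint? C6-B4 has made half of its change by 34% of the stretch of the path in which the bonds change; C1-H4 has made half of its change by 50% of that stretch; B4-H4 has made half of its change by 48% of that stretch. The path has a single stage.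

Back to H4, with B4 and C1, and to C6-B4 beside them. 74% of the way along the stretch of the path in which the bonds change, the electronic energy at B3LYP-D3(BJ)/def2-SVP in the gas phase lies 19.3 kcal/mol below the complex of the two partners; C6-B4 measures 1.58 Å (bond order 0.93), C1-H4 measures 1.13 Å (0.79), B4-H4 measures 1.74 Å (0.13). The point at 74% of that stretch is not the path's end: its energy stands 29.8 kcal/mol above the minimum at the product end of the path. Across the step the calculation finds a reaction energy of -49.1 kcal/mol in electronic energy between the minima at the two ends of the path at B3LYP-D3(BJ)/def2-SVP in the gas phase.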